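`CC[C:8](C(=O)OC)=[N+:2]=[N-:3].c1coc([C:4]#[CH:9])c1`

Which carbon of the alkyne `c1coc([C:4]#[CH:9])c1` ends up bonded to C8 of the diazo compound `CC[C:8](C(=O)OC)=[N+:2]=[N-:3]`, and which to N3?

The drawn structures pose the problem plainly. In the diazo compound, C8 carries an ethyl group and a methyl ester group and is joined to N2, and N2 is joined to the terminal nitrogen N3. In the alkyne, C4 bears the furan ring and C9 bears a hydrogen. The two ends C8 and N3 add across the triple bond C4-C9, and a five-membered ring closes with N2 and N3 as neighbours in it.

One way of doing this is drawn here: `CC[C:8](C(=O)OC)=[N+:2]=[N-:3].c1coc([C:4]#[CH:9])c1>>CC[C@@:8]1(C(=O)OC)[N:2]=[N:3][C:4](c2ccco2)=[CH:9]1`. Two bonds form, C8-C9 and N3-C4. The product is `CC[C@:8]1(C(=O)OC)[CH:9]=[C:4](c2ccco2)[N:3]=[N:2]1`, whose ring reads C8, N2, N3, C4, C9 and back to C8. The furan-bearing C4 is bonded to nitrogen, and this is the substituted carbon at nitrogen path.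

The rival exchanges the two alkyne carbons. Here C8-C4 and N3-C9 form, and the product is `CC[C@:8]1(C(=O)OC)[N:2]=[N:3][CH:9]=[C:4]1c1ccco1`, whose ring reads C8, N2, N3, C9, C4 and back to C8. The furan-bearing C4 is now bonded to C8, and this is the substituted carbon at carbon path.

On either path C8-N2 drops to a single bond, and C8 becomes a ring carbon with four single bonds. The triple bond between C4 and C9 appears as a ring double bond in each product. The paths part only over which alkyne carbon meets C8 and which meets N3. That leaves three open questions. How far has each new bond come at each transition state? How high is each barrier? And what sets the two transition states apart?

The transition state of each path holds the reacting atoms in a ring of five atoms, and the ester carbonyl group is s-trans to the reacting C8-N2 double bond in both cases. The progress of the new bonds needs a measure. Bond orders are Wiberg bond orders in the IAO basis, at B3LYP-D3(BJ)/def2-SVP.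

Take the substituted carbon at nitrogen path. C8-C9 stands at 31% of its change in bond order at the transition state of the substituted carbon at nitrogen path, and N3-C4 stands at 23% of its change in bond order. Now the substituted carbon at carbon path, with its own pair of new bonds. C8-C4 stands at 26% of its change in bond order at the transition state of the substituted carbon at carbon path, and N3-C9 stands at 30% of its change in bond order. For this pair, N3-C9 and C8-C4 are about equally far along at the transition state of the substituted carbon at carbon path.

How high does each transition state stand? Here the level is ωB97M-V/def2-TZVP//B3LYP-D3(BJ)/def2-SVP in the gas phase, energies are told in electronic energy and a barrier is measured from the separated molecules, save where something else is named. Going from the substituted carbon at nitrogen path to the substituted carbon at carbon path raises the barrier in electronic energy above the separated molecules at ωB97M-V/def2-TZVP//B3LYP-D3(BJ)/def2-SVP in the gas phase by 2.4 kcal/mol, from 14.8 kcal/mol to 17.2 kcal/mol. On these two barriers, the substituted carbon at nitrogen path is favoured over the substituted carbon at carbon path, of the paths computed.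

What sets the transition states apart? One question is how far the bond making has run overall at each saddle point. The mean share of their change in bond order that the two forming bonds have made at the transition state of the substituted carbon at nitrogen path, 27%, and that at the transition state of the substituted carbon at carbon path, 28%, are about the same. Position along the path comes next, and the transition state is early in both paths. Then there is the balance between the two new bonds of each path: the synchronicity at the transition state of the substituted carbon at carbon path, 0.95, is larger than that at the transition state of the substituted carbon at nitrogen path, 0.85.

Turning from the saddle points to the two ring products, the reaction energy in electronic energy between the separate, relaxed molecules of the two sides at ωB97M-V/def2-TZVP//B3LYP-D3(BJ)/def2-SVP in the gas phase on the substituted carbon at nitrogen path, -51.4 kcal/mol, is higher than that on the substituted carbon at carbon path, -52.8 kcal/mol. One last pair of barriers belongs beside the first: the barrier in electronic energy above the separated molecules at B3LYP-D3(BJ)/def2-SVP in the gas phase on the substituted carbon at carbon path, 12.7 kcal/mol, is higher than that on the substituted carbon at nitrogen path, 11.2 kcal/mol.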